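Here is what we have on the board: `C[N:1]1[C:2](=O)[CH2:4][C@:6]1(C)c1ccco1>>C[N:1]=[C:2]=O.C[C:6](c1ccco1)=[CH2:4]`. The reactant carries a ring of four atoms. N1 bears a methyl group and is bonded to the carbonyl carbon C2. C4 is a methylene between C2 and C6. C6 bears a methyl group and a furan ring and is bonded to N1. Reading across the arrow, C4-C2 breaks and C6-N1 breaks. N1-C2 rises to a double bond in the isocyanate `CN=C=O`, and C4-C6 rises to a double bond in the alkene `C=C(C)c1ccco1`. The step drawn here, read from left to right, is a [2+2] cycloreversion of a beta-lactam to an alkene and an isocyanate.

How high is the saddle point between the reactant and the products? What becomes of that height as we change the kind of energy, and from which minimum do we count it? We need a convention first: unless something else is named, an energy here is an electronic energy at ωB97M-V/def2-TZVP on geometries from B3LYP-D3(BJ)/def2-SVP in the gas phase and a barrier is counted from the reactant at its lowest located minimum.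

The calculation gives the step a barrier of 47.2 kcal/mol in electronic energy above the reactant at its lowest located minimum at ωB97M-V/def2-TZVP//B3LYP-D3(BJ)/def2-SVP in the gas phase.

Now we walk through the kinds of energy, starting from this bare electronic figure. Zero-point energy is the vibrational energy that a molecule retains even in its lowest state. With that term included, we write down a barrier of 45.4 kcal/mol in electronic energy with zero-point energy above the reactant at its lowest located minimum at ωB97M-V/def2-TZVP//B3LYP-D3(BJ)/def2-SVP in the gas phase. Enthalpy is the next entry on the board, and there we have a barrier of 45.2 kcal/mol in enthalpy above the reactant at its lowest located minimum at ωB97M-V/def2-TZVP//B3LYP-D3(BJ)/def2-SVP in the gas phase. Next comes a barrier of 46.0 kcal/mol in free energy (harmonic, 1 atm) above the reactant at its lowest located minimum at ωB97M-V/def2-TZVP//B3LYP-D3(BJ)/def2-SVP in the gas phase. The treatment of low modes is the next thing to vary, and it brings us to a barrier of 45.5 kcal/mol in free energy (low modes after Grimme, 1 atm) above the reactant at its lowest located minimum at ωB97M-V/def2-TZVP//B3LYP-D3(BJ)/def2-SVP in the gas phase. Turning to the standard state, we note a barrier of 46.0 kcal/mol in free energy (harmonic, 1 M) above the reactant at its lowest located minimum at ωB97M-V/def2-TZVP//B3LYP-D3(BJ)/def2-SVP in the gas phase. The last entry in this walk is a barrier of 45.5 kcal/mol in free energy (low modes after Grimme, 1 M) above the reactant at its lowest located minimum at ωB97M-V/def2-TZVP//B3LYP-D3(BJ)/def2-SVP in the gas phase.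

On the level that supplied the geometries, the same walk can be written as shifts. Taking the first of its entries, the barrier, counted from the reactant at its lowest located minimum, falls by 1.8 kcal/mol when electronic energy with zero-point energy takes the place of electronic energy at B3LYP-D3(BJ)/def2-SVP in the gas phase. At the end of that walk, the barrier, counted from the reactant at its lowest located minimum, falls by 1.7 kcal/mol when free energy (low modes after Grimme, 1 M) takes the place of electronic energy at B3LYP-D3(BJ)/def2-SVP in the gas phase.

From where do we count? Each barrier on the board so far starts from the reactant at its lowest located minimum. The minimum at the reactant end of the path is a starting point of its own, and from it we have a barrier of 46.6 kcal/mol in electronic energy above the minimum at the reactant end of the path at ωB97M-V/def2-TZVP//B3LYP-D3(BJ)/def2-SVP in the gas phase.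

Where does the step lead? The step carries a 12.0 kcal/mol reaction energy in electronic energy between the minima at the two ends of the path at ωB97M-V/def2-TZVP//B3LYP-D3(BJ)/def2-SVP in the gas phase. The step shows an 8.6 kcal/mol reaction energy in electronic energy between the minima at the two ends of the path at B3LYP-D3(BJ)/def2-SVP in the gas phase.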